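Student: When someone quotes "the barrier" for this reaction, which number do they mean?

Tutor: Let us start with the drawing, `c1ccc([N-:8][N+:5]#[CH:7])cc1.CN(C)[CH:3]=[CH2:6]>>CN(C)[C@@H:3]1[CH:7]=[N:5][N:8](c2ccccc2)[CH2:6]1`. A phenyl group sits on N8, N5 stands in the middle of the chain, and C7 at the far end carries one hydrogen. On the alkene, the dimethylamino group sits on C3, and C6 is a bare methylene end. Two bonds form, C7-C3 and N8-C6, and they close a ring of five atoms in the product.

As drawn, from left to right, this step is a 1,3-dipolar cycloaddition of a nitrile imine to an alkene.

The forecaster reasoned that the dimethylamino group would push density onto C6 and that C7 would be the electrophilic end of the dipole. It reasoned that the orientation as drawn would miss the strongest donor-acceptor pairing and should cost some energy. The forecaster judged that a very reactive dipole and a very good partner should still make the step an easy one. For the reaction energy the forecaster thought that trading a weak alkene pi bond and a high-energy dipole for two new single bonds and a ring should be strongly exothermic.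

Now we fix a convention. The setting, unless another is named: electronic energy, ωB97M-V/def2-TZVP//B3LYP-D3(BJ)/def2-SVP, the gas phase, with a barrier measured from the separated molecules.

The calculation finds a 10.5 kcal/mol barrier above the separated molecules, in electronic energy at ωB97M-V/def2-TZVP//B3LYP-D3(BJ)/def2-SVP in the gas phase. The blind forecast of 12.0 kcal/mol for the barrier in electronic energy above the separated molecules at ωB97M-V/def2-TZVP//B3LYP-D3(BJ)/def2-SVP in the gas phase lies 1.5 kcal/mol over the calculated value and counts as a hit.

That is one number of several for the same saddle point. Adding zero-point energy brings us to an 11.6 kcal/mol barrier above the separated molecules, in electronic energy with zero-point energy at ωB97M-V/def2-TZVP//B3LYP-D3(BJ)/def2-SVP in the gas phase. Enthalpy comes next, as an 11.1 kcal/mol barrier above the separated molecules, in enthalpy at ωB97M-V/def2-TZVP//B3LYP-D3(BJ)/def2-SVP in the gas phase.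

The free energy of activation is the free energy of the saddle point minus that of the separated molecules. For this step it appears as a 24.0 kcal/mol barrier above the separated molecules, in free energy (harmonic, 1 atm) at ωB97M-V/def2-TZVP//B3LYP-D3(BJ)/def2-SVP in the gas phase. Treating the low modes differently gives a 25.1 kcal/mol barrier above the separated molecules, in free energy (low modes after Grimme, 1 atm) at ωB97M-V/def2-TZVP//B3LYP-D3(BJ)/def2-SVP in the gas phase. The standard state is the remaining choice, with a 22.1 kcal/mol barrier above the separated molecules, in free energy (harmonic, 1 M) at ωB97M-V/def2-TZVP//B3LYP-D3(BJ)/def2-SVP in the gas phase, and beside it a 23.2 kcal/mol barrier above the separated molecules, in free energy (low modes after Grimme, 1 M) at ωB97M-V/def2-TZVP//B3LYP-D3(BJ)/def2-SVP in the gas phase.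

The structures stay fixed now, and only the level changes. One set of structures, the saddle point and the minima on both sides as optimised at B3LYP-D3(BJ)/def2-SVP, gives a barrier in electronic energy above the separated molecules in the gas phase of 6.5 kcal/mol at B3LYP-D3(BJ)/def2-SVP, 6.3 kcal/mol at PBE0-D3(BJ)/def2-SVP, 7.9 kcal/mol at PBE0-D3(BJ)/def2-TZVP, 9.7 kcal/mol at ωB97X-D/def2-SVP and 10.5 kcal/mol at ωB97M-V/def2-TZVP.

Take the shifts one at a time. With B3LYP-D3(BJ)/def2-SVP as the reference, PBE0-D3(BJ)/def2-SVP//B3LYP-D3(BJ)/def2-SVP moves the barrier, counted from the separated molecules, by no more than 0.2 kcal/mol, in electronic energy in the gas phase: the two values count as about the same. Next, with B3LYP-D3(BJ)/def2-SVP as the reference, PBE0-D3(BJ)/def2-TZVP//B3LYP-D3(BJ)/def2-SVP gives a barrier, counted from the separated molecules, that is 1.4 kcal/mol higher, in electronic energy in the gas phase. Then, with B3LYP-D3(BJ)/def2-SVP as the reference, ωB97X-D/def2-SVP//B3LYP-D3(BJ)/def2-SVP gives a barrier, counted from the separated molecules, that is 3.2 kcal/mol higher, in electronic energy in the gas phase.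

The medium is the last thing to vary. The barrier, counted from the separated molecules, rises by 1.3 kcal/mol on the way from the gas phase into a conductor-like polarizable continuum model of toluene, at B3LYP-D3(BJ)/def2-SVP, in electronic energy. Two further cases complete the set: the barrier, counted from the separated molecules, rises by 2.3 kcal/mol on the way from the gas phase into a conductor-like polarizable continuum model of acetonitrile, at B3LYP-D3(BJ)/def2-SVP, in electronic energy, while the barrier, counted from the separated molecules, rises by 1.8 kcal/mol on the way from the gas phase into the SMD (solvation model based on density) continuum model of acetonitrile, at B3LYP-D3(BJ)/def2-SVP, in electronic energy.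

Now for where the step leads. The path ends with a -56.5 kcal/mol reaction energy between the minima at the two ends of the path, in electronic energy at ωB97M-V/def2-TZVP//B3LYP-D3(BJ)/def2-SVP in the gas phase. The calculation also yields a -62.9 kcal/mol reaction energy between the separate, relaxed molecules of the two sides, in electronic energy at ωB97M-V/def2-TZVP//B3LYP-D3(BJ)/def2-SVP in the gas phase. The blind forecast of -51.0 kcal/mol for the reaction energy in electronic energy between the separate, relaxed molecules of the two sides at ωB97M-V/def2-TZVP//B3LYP-D3(BJ)/def2-SVP in the gas phase lies 11.9 kcal/mol over the calculated value.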